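Look at the two molecules as they are drawn, and you will see where everything sits. The diene is `o1[cH:6][cH:8][cH:3][cH:7]1`, a ring of five atoms in which the oxygen is joined to both C6 and C7, while C8 and C3 make up the back of the ring. The partner is `N#C/[CH:2]=[CH:5]/Cl`, an alkene whose two carbons each carry one group: the cyano group stands on C2, the chlorine on C5, and the two groups are trans across the double bond. Which bonds must change? Two new bonds: C6-C2 forms and C7-C5 forms. C6-C8 drops to a single bond, C3-C7 drops to a single bond, C2-C5 drops to a single bond, and C8-C3 rises to a double bond. The oxygen stays where it was and ends up as a bridge between C6 and C7.

Where is the fork, then? The bonds are identical on both routes, and the reacting atoms form a ring of six atoms at either transition state. The two routes go by the names endo and exo. The endo path ends in `N#C[C@@H]1[C@@H](Cl)[C@@H]2C=C[C@H]1O2`, the exo path in `N#C[C@H]1[C@H](Cl)[C@@H]2C=C[C@H]1O2`, and you can see that the two products differ only in the configuration at the carbons that bear the cyano group and the chlorine.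

What would you say from the structures alone? The forecaster reasoned that a trans alkene must put one of its two groups toward the diene on either route. The forecaster argued that the slim, linear cyano group should be the one that sits there at little cost, and that its pi system could overlap weakly with the diene carbons that make no new bond. The chlorine was thought to be the poorer candidate for that place, with lone pairs that would come close to the ring's pi cloud. The forecaster expected that the endo path would have the lower barrier.

Now you need energies, and a convention for them: unless something else is named, an energy here is an electronic energy at ωB97M-V/def2-TZVP on geometries from B3LYP-D3(BJ)/def2-SVP in the gas phase, and a barrier is counted from the separated molecules. On the two barriers, the blind forecast that the endo path would have the lower barrier does not hold: the barrier in electronic energy above the separated molecules at ωB97M-V/def2-TZVP//B3LYP-D3(BJ)/def2-SVP in the gas phase on the endo path, 20.1 kcal/mol, and that on the exo path, 20.4 kcal/mol, are about the same. Put as a gap, the barrier in electronic energy above the separated molecules at ωB97M-V/def2-TZVP//B3LYP-D3(BJ)/def2-SVP in the gas phase of the exo path and that of the endo path lie 0.3 kcal/mol apart, which counts as about the same. Is there a winner to name? The endo path and the exo path lie too close to name a winner.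

How do the products compare? In the calculation, the reaction energy in electronic energy between the separate, relaxed molecules of the two sides at ωB97M-V/def2-TZVP//B3LYP-D3(BJ)/def2-SVP in the gas phase on the endo path, -14.4 kcal/mol, and that on the exo path, -14.0 kcal/mol, are about the same.

Next you will want to look inside the two transition states, and for that one more convention is needed: charges are IAO charges and bond orders are Wiberg bond orders in the IAO basis, at B3LYP-D3(BJ)/def2-SVP. How far along the path does each saddle point lie? The computed bond orders say that the transition state is central in both paths. And the two new bonds on the exo route? There, at the exo transition state, C6-C2 is less advanced than C7-C5. Set the two saddle points side by side, bond by bond and atom by atom, and you find that the two paths are about the same in the share of its change in bond order that C6-C2 has made, the share of its change in bond order that C7-C5 has made, the charge on C6, the charge on C7, the charge on C2 and the charge on C5, all at the transition state.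

One question is left: what do the barriers look like at the level of the geometries themselves? There, the barrier in electronic energy above the separated molecules at B3LYP-D3(BJ)/def2-SVP in the gas phase on the endo path, 17.5 kcal/mol, and that on the exo path, 17.4 kcal/mol, are about the same.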